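Which bonds are lost in `N#C[C:9]1=[C:2](C2CCC2)[C@@H:3]2O[C@H:4]1[CH:7]=[CH:1]2>>N#C[c:9]1[c:2](C2CCC2)[cH:3]o[cH:4]1.[CH:1]#[CH:7]`, and what stands on each side of this step? A cyano group sits on C9 and a cyclobutyl group on C2; C9 is bonded to the reacting atom C4, and C2 to the reacting atom C3. The step drawn here, read from left to right, is a retro-Diels-Alder loss of an alkyne from a 7-oxanorbornadiene to a furan. The reactant `N#C[C:9]1=[C:2](C2CCC2)[C@H:3]2[CH:1]=[CH:7][C@@H:4]1O2` is a bicycle: a six-membered carbocycle spanned by one oxygen bridge. That oxygen links C3 and C4, each of which also carries one hydrogen, while C1 and C7 carry one hydrogen apiece. C2-C9 is drawn as a double bond in the reactant. The two bonds that break are C3-C1 and C4-C7, and their loss cuts the two-carbon unit of C1 and C7 out of the ring. No pair of atoms that stands apart in the reactant is joined in the products. One product is the furan `N#C[c:9]1[cH:4]o[cH:3][c:2]1C1CCC1`, which has a five-membered ring. Its ring atoms are the oxygen, C3, C2, C9 and C4. In that ring, C3-C2 and C9-C4 gain double-bond character, and C2-C9 drops to a single bond. The other product is acetylene, `[CH:1]#[CH:7]`, in which C7-C1, drawn double in the reactant, is a triple bond. The energies are electronic, in the gas phase; one set of geometries, optimised at B3LYP-D3(BJ)/def2-SVP, serves both levels; reaction energies are differences between the separate, relaxed molecules of the two sides. This step's reaction energy is 12.0 kcal/mol at B3LYP/def2-SVP and 17.1 kcal/mol at B3LYP-D3(BJ)/def2-SVP: a shift of +5.1 kcal/mol. For this class (242 counted steps), the shift has a median of +7.0 kcal/mol, eight of ten from +5.5 kcal/mol to +10.2 kcal/mol; this step, one of those counted, lies under that span. Given a further step of the class, the reaction energy at B3LYP-D3(BJ)/def2-SVP is estimated as the one at B3LYP/def2-SVP plus 7.0 kcal/mol, give or take 3.2 kcal/mol (how far the span above reaches from its median); the margin tells how well the one level can stand in for the other in this class, not how accurate either is. Applied to this step, the rule turns 12.0 kcal/mol into 19.0 kcal/mol (plus 7.0 kcal/mol), against 17.1 kcal/mol at B3LYP-D3(BJ)/def2-SVP, 1.9 kcal/mol away, inside the margin; a step beyond the span's end nearer the median can still lie inside the margin, which is the span's longer side.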